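Look at the two drawn molecules before anything else. One is `COc1ccc([CH:4]=[N+:9]=[N-:6])cc1`: a benzene ring with a methoxy group at one end and, opposite it, a carbon that bears one hydrogen and a chain of two nitrogen atoms. That carbon is C4, the inner nitrogen is N9, the outer one is N6. The other molecule is `[CH:2]#[C:7]C`, an alkyne whose C2 bears a hydrogen and whose C7 bears a methyl group. To fix the names, partner A is `COc1ccc([CH:4]=[N+:9]=[N-:6])cc1`, which bears C4, N6 and N9, and partner B is `[CH:2]#[C:7]C`, which bears C2 and C7.

What has to happen? In the product `COc1ccc([C@@H:4]2[CH:2]=[C:7](C)[N:6]=[N:9]2)cc1`, C4 is joined to C2 and N6 is joined to C7, so a ring closes. C4-C2 forms and N6-C7 forms. The triple bond C2-C7 drops to a double bond, and C4-N9 drops to a single bond.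

What would you say with the structures alone? The forecaster reasoned that C4 is the end of its molecule that pushes electrons, and it reasoned that the methoxyphenyl group feeds C4 further. The forecaster judged C2 to be the open end of the alkyne and the better place to take an attack. It therefore expected the carbon-carbon bond to be further developed at the saddle point, with the nitrogen-carbon contact expected to be appreciably longer. For the climb, the forecaster thought that the aryl group steadies its molecule and that a methyl alkyne should be a poor partner. It also expected the meeting of two molecules to add a cost in free energy.

Now to the optimised saddle point, where the reacting atoms form a ring of five atoms. It shows lengths of 2.23 Å for C4-C2 and 2.32 Å for N6-C7 at the transition state. On the carbon-carbon distance, the forecast of 2.25 Å for C4-C2 is 0.02 Å longer than the calculated value and counts as a hit. The forecast of 2.55 Å for N6-C7 is 0.23 Å longer than the calculated value.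

How far has each bond come? A word on definitions: the charges are IAO charges and the bond orders are of Wiberg's kind, in the IAO basis, at B3LYP-D3(BJ)/def2-SVP. In those terms C4-C2 has covered 30% of the way to its product bond order at the transition state, and N6-C7 has covered 23% of the way to its product bond order. As to which of the two is further, the blind forecast that C4-C2 would be further along than N6-C7 at the transition state has the numbers leaning in its favour: they put C4-C2 ahead, though not by enough on every measure for a firm call. Where does the saddle point lie between the two ends? Here the transition state is early.

How high is it? For the energies, the level is ωB97M-V/def2-TZVP//B3LYP-D3(BJ)/def2-SVP in the gas phase and the energies are given in free energy (harmonic, 1 atm), unless something else is named; a barrier is counted from the separated molecules. The calculation finds a barrier in free energy (harmonic, 1 atm) above the separated molecules at ωB97M-V/def2-TZVP//B3LYP-D3(BJ)/def2-SVP in the gas phase that comes to 28.8 kcal/mol. Set against that number, the blind forecast of 28.0 kcal/mol for the barrier in free energy (harmonic, 1 atm) above the separated molecules at ωB97M-V/def2-TZVP//B3LYP-D3(BJ)/def2-SVP in the gas phase lies 0.8 kcal/mol under the calculated value and counts as a hit. And where does the step end? The ring closure finishes with a reaction energy of -37.3 kcal/mol in free energy (harmonic, 1 atm) between the separate, relaxed molecules of the two sides at ωB97M-V/def2-TZVP//B3LYP-D3(BJ)/def2-SVP in the gas phase.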